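Compound P, `[c:8]1([c:7](-[c:5]2[cH:3]ncc[c:6]2O)[n:4](-[c:1]2ccc(S(=O)(=O)C)cc2)cn1)Cl`, opens at a methylsulfonyl group on a benzene ring; at the opposite ring position, C1 holds N4 of an imidazole ring, and C7 of that imidazole ring holds C5 of a pyridine ring. Compound Q, `[n:18]1(-[c:17]2[c:10](ccc([cH:13]2)O)[Cl:19])[c:11](nn[c:14]1-[c:12]1[cH:16]cc(C(F)(F)F)cc1)[OH:9]`, opens at a trifluoromethyl group on a benzene ring; at the opposite ring position, C12 holds C14 of a triazole ring, and N18 of that triazole ring holds C17 of a second benzene ring, which carries its own phenol group.

In each the step is the passage of two linked aromatic rings through a common plane. Both axes leave an azole ring, and both end on a ring of aromatic type. They differ in the partner ring, pyridine in compound P and benzene in compound Q, and in the bond itself, carbon to carbon in C7-C5 and nitrogen to carbon in N18-C17. OrbMol v2 (a neural network potential) produced both geometries and energies.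

The imidazole ring and the pyridine ring of compound P present their flanking atoms to each other. Of the four atoms beside the axis of compound P, C8 bears a chlorine, N4 bears an aryl ring, C3 bears a hydrogen and C6 bears a hydroxy group. In the flat form of compound P N4 lines up with C3, and C8 with C6. The angle between the two ring planes of compound P goes from about 60° at the start to 0° in the transition structure and to about 60° at the end. Where N4 of compound P passes C3, the nearest approach is C1···H3 at 2.12 Å. The group joined through C1-N4 of compound P turns as well. Barriers count from the starting form, in gas-phase electronic energy. The passage takes a climb of 14.0 kcal/mol to the saddle point for compound P. One starting conformer of each molecule was followed. The end of compound P lies at 0.0 kcal/mol against the start, which counts as level. A single saddle point was located for each molecule, and others may exist.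

The triazole ring and the phenol ring of compound Q meet in the same way. Around N18-C17 of compound Q, C14 bears an aryl ring, C11 bears a hydroxy group, C13 bears a hydrogen and C10 bears a chlorine. At the transition state C11 of compound Q faces C13 and C14 faces C10. At the saddle point the dihedral angle C11-N18-C17-C10 of compound Q comes to 180°. The twist of one ring against the other of compound Q reads 1° in the transition state, against about 70° at the start and about 70° at the end. Where C11 of compound Q passes C13, the nearest approach is O9···H13 at 1.87 Å. Where C14 of compound Q passes C10, C12···Cl19 closes to 2.87 Å at the transition state. N18-C17 of compound Q goes from 1.42 Å at the start to 1.46 Å at the transition state and to 1.42 Å at the end. The angle N18-C17-C10 of compound Q reads 128° at the transition state, against 121° at the start and 121° at the end. C14-C12 of compound Q turns as well on the way. The potential aims to copy ωB97M-V/def2-TZVPD. Here the turn requires a climb of 25.2 kcal/mol to the saddle point for compound Q. From compound P to compound Q the barrier goes up by 11.2 kcal/mol. The end minus the start of compound Q is 0.0 kcal/mol, too little to call one the lower. These molecules differ in more than the groups beside the axis.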